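Two bonds have to be made in `CS(=O)(=O)[N:8]=[N+:3]=[N-:1].COC(=O)C[C:2]#[CH:7]>>COC(=O)C[c:2]1[n:1][n:3][n:8](S(C)(=O)=O)[cH:7]1`: N8-C7 and N1-C2, and the drawing marks none to be broken. N8 is the azide nitrogen that carries the sulfonyl group, N1 is the nitrogen at the other end of the azide, and N3 stands between them. C7 is the alkyne carbon that carries the hydrogen; C2 is the alkyne carbon joined to the methylene next to the ester group. C7-C2 is drawn triple and N3-N1 double on the left, and both stand as bonds of the ring on the right. In `COC(=O)Cc1cn(S(C)(=O)=O)nn1`, a five-membered ring as drawn, the nitrogen with the sulfonyl group is bonded to the ring carbon that carries hydrogen, and the ester side chain stands on the neighbouring ring carbon.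

As drawn, from left to right, this step is a 1,3-dipolar cycloaddition of an azide to an alkyne.

The saddle point of this step and the minima on both sides were optimised at B3LYP-D3(BJ)/def2-SVP, and every other level discussed here is a single point on those geometries. How high is the barrier, how much energy lies between the two sides of the arrow, and how far do these numbers differ from level to level? The level of the geometry itself comes first. Unless something else is named, barriers are counted from the separated molecules and given in electronic energy, in the gas phase, at B3LYP-D3(BJ)/def2-SVP.

The calculation finds a barrier of 13.8 kcal/mol at B3LYP-D3(BJ)/def2-SVP in the gas phase, in electronic energy, above the separated molecules for this step. Between the two sides of the arrow lies a reaction energy of -70.9 kcal/mol at B3LYP-D3(BJ)/def2-SVP in the gas phase, in electronic energy, between the separate, relaxed molecules of the two sides.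

The first single point keeps the basis set and leaves out the dispersion correction. What stands at the saddle point then? The answer is a barrier of 19.7 kcal/mol at B3LYP/def2-SVP//B3LYP-D3(BJ)/def2-SVP in the gas phase, in electronic energy, above the separated molecules. Beside it stands a reaction energy of -64.8 kcal/mol at B3LYP/def2-SVP//B3LYP-D3(BJ)/def2-SVP in the gas phase, in electronic energy, between the separate, relaxed molecules of the two sides. In electronic energy in the gas phase, the change from B3LYP-D3(BJ)/def2-SVP to B3LYP/def2-SVP//B3LYP-D3(BJ)/def2-SVP raises the barrier, counted from the separated molecules, by 5.9 kcal/mol.

The next two single points restore the dispersion correction, keep the functional of the optimisation and replace the basis set. One of them yields a barrier of 12.5 kcal/mol at B3LYP-D3(BJ)/6-31G(d)//B3LYP-D3(BJ)/def2-SVP in the gas phase, in electronic energy, above the separated molecules, paired with the next number. That number is a reaction energy of -71.7 kcal/mol at B3LYP-D3(BJ)/6-31G(d)//B3LYP-D3(BJ)/def2-SVP in the gas phase, in electronic energy, between the separate, relaxed molecules of the two sides. In electronic energy in the gas phase, the change from B3LYP-D3(BJ)/def2-SVP to B3LYP-D3(BJ)/6-31G(d)//B3LYP-D3(BJ)/def2-SVP lowers the barrier, counted from the separated molecules, by 1.3 kcal/mol. The other basis set yields a barrier of 17.4 kcal/mol at B3LYP-D3(BJ)/def2-TZVP//B3LYP-D3(BJ)/def2-SVP in the gas phase, in electronic energy, above the separated molecules. With it comes a reaction energy of -61.8 kcal/mol at B3LYP-D3(BJ)/def2-TZVP//B3LYP-D3(BJ)/def2-SVP in the gas phase, in electronic energy, between the separate, relaxed molecules of the two sides. In electronic energy in the gas phase, the change from B3LYP-D3(BJ)/def2-SVP to B3LYP-D3(BJ)/def2-TZVP//B3LYP-D3(BJ)/def2-SVP raises the barrier, counted from the separated molecules, by 3.6 kcal/mol.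

The remaining level replaces the functional and retains the basis set of the preceding single point. What does it give for the same structures? The calculation arrives at a barrier of 16.9 kcal/mol at PBE0-D3(BJ)/def2-TZVP//B3LYP-D3(BJ)/def2-SVP in the gas phase, in electronic energy, above the separated molecules. For the two sides of the arrow there is a reaction energy of -72.4 kcal/mol at PBE0-D3(BJ)/def2-TZVP//B3LYP-D3(BJ)/def2-SVP in the gas phase, in electronic energy, between the separate, relaxed molecules of the two sides. In electronic energy in the gas phase, the change from B3LYP-D3(BJ)/def2-SVP to PBE0-D3(BJ)/def2-TZVP//B3LYP-D3(BJ)/def2-SVP raises the barrier, counted from the separated molecules, by 3.1 kcal/mol.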